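One bond has to be made and one has to be broken in `C/[C:5](=[S+:7]/[CH2-:8])[CH3:1]>>C[C:5]([S:7][CH3:8])=[CH2:1]`: H1-C8 forms and H1-C1 breaks. The step drawn here, read from left to right, is a 1,4-shift of a hydrogen in a thiocarbonyl ylide, from an alkyl group on one ylide carbon to the other ylide carbon, giving a vinyl sulfide.

Read the two sides atom by atom. On the left, C5 carries a methyl group and C1, and C1 carries H1 as one of its three hydrogens. C5 is doubly bonded to S7, which bears the positive formal charge, and S7 is joined to C8, a methylene end with the negative formal charge. On the right, the heavy atoms stand in the same chain, C1, C5, S7, C8, and the former H1 sits on C8, which is now a methyl group. C1-C5 rises to a double bond. C5-S7 drops to a single bond. Both formal charges are gone from the right side, and S7 is a neutral sulfur between C5 and C8. H1 has to travel from C1 to C8, and those two carbons are linked through C5 and S7.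

Two conventions are needed to follow that journey. Unless something else is named, an energy here is an electronic energy at B3LYP-D3(BJ)/def2-SVP in the gas phase, and a barrier is counted from the minimum at the reactant end of the path. Alongside that, by bond order is meant the Wiberg bond order in the IAO basis, by charge the IAO charge. The path runs in one stage.

The atom to watch is H1, with C1 on one side and C8 on the other, and the two bonds to read are H1-C1 and H1-C8. At 49% of the stretch of the path in which the bonds change the electronic energy at B3LYP-D3(BJ)/def2-SVP in the gas phase is 16.6 kcal/mol above the minimum at the reactant end of the path, with H1-C8 at 1.66 Å (bond order 0.32), H1-C1 at 1.28 Å (0.63).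

C1, C5, S7 and C8 are the four atoms of the chain that H1 spans. Where along the stretch of bond change does the transition state lie? The transition state comes at 52% of the stretch of the path in which the bonds change.

How high does that saddle point stand above the structure with the charges on S7 and C8? The calculation gives a 16.7 kcal/mol barrier in electronic energy above the minimum at the reactant end of the path at B3LYP-D3(BJ)/def2-SVP in the gas phase. Beside it stands a 19.0 kcal/mol barrier in electronic energy above the minimum at the reactant end of the path at ωB97M-V/def2-TZVP//B3LYP-D3(BJ)/def2-SVP in the gas phase.

How far have H1-C8 and H1-C1 come, by bond order, at the transition state? The two forming and breaking bonds have made 38% of their change in bond order at the transition state, on average: by that measure (under 40% early, over 60% late) it is early; where it lies on the way, in per cent of the stretch, is another measure.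

Then look again at H1, with C8 and C1 on either side. At 100% of the stretch of the path in which the bonds change the electronic energy at B3LYP-D3(BJ)/def2-SVP in the gas phase is 17.2 kcal/mol below the minimum at the reactant end of the path, with H1-C8 at 1.10 Å (bond order 0.91), H1-C1 at 1.99 Å (0.05). The point at 100% of that stretch is not the path's end: its energy stands 19.7 kcal/mol above the minimum at the product end of the path. The calculation puts the whole step at a reaction energy of -36.9 kcal/mol in electronic energy between the minima at the two ends of the path at B3LYP-D3(BJ)/def2-SVP in the gas phase.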